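`c1ccc([C:3]#[N+:7][S-:2])cc1.CS[CH:8]=[CH2:9]`

Change the group on C8 of an alkene, and which property of the transition state goes along with the barrier? Let us work that out together, and start with a drawing. Here is the methylthio member: `c1ccc([C:3]#[N+:7][S-:2])cc1.CS[CH:8]=[CH2:9]>>CS[C@@H:8]1[C:3](c2ccccc2)=[N:7][S:2][CH2:9]1`. On the left you see `[S-:2][N+:7]#[C:3]c1ccccc1`, a chain of carbon, nitrogen and sulfur attached to a phenyl ring, with a positive charge drawn on N7 and a negative charge on S2. Beside it stands the alkene `[CH2:9]=[CH:8]SC`. What has to happen? Two new bonds form, C3-C8 and S2-C9. C8-C9 drops to a single bond. C3-N7 is drawn triple on the left and double on the right. The drawn product holds a five-membered ring of three carbons, one nitrogen and one sulfur. All four members share this reaction, and the same phenyl-bearing chain takes part in each.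

So what differs? Only the alkene, and there only the group on C8; C9 is a bare methylene end every time. Beside the alkene you have already met, the cyanomethyl member brings `[CH2:9]=[CH:8]CC#N`, the methyl member `[CH2:9]=[CH:8]C` and the oxazol-2-yl member `[CH2:9]=[CH:8]c1ncco1`. Now ask which atom is attached to C8. In the methylthio member it is a sulfur. In the methyl and cyanomethyl members it is a saturated carbon, and in the cyanomethyl member that carbon carries a cyano group. In the oxazol-2-yl member it is a ring carbon, lying between the oxygen and the nitrogen of a five-membered ring. In all four the group sits on an atom of the new bond C3-C8, and the atoms of S2-C9 carry none of it.

How high is the climb for each of these? You need one convention for the energies: what follows is electronic energy at ωB97M-V/def2-TZVP on geometries from B3LYP-D3(BJ)/def2-SVP in the gas phase, with each barrier counted from the separated molecules, wherever nothing else is named. The calculation sets the four side by side, in rising order of the barrier in electronic energy above the separated molecules at ωB97M-V/def2-TZVP//B3LYP-D3(BJ)/def2-SVP in the gas phase: the oxazol-2-yl member, 6.9 kcal/mol; the cyanomethyl member, 9.3 kcal/mol; the methyl member, 10.7 kcal/mol, and the methylthio member, 11.1 kcal/mol, about the same. The series covers a range of 4.2 kcal/mol between the lowest and the highest value of the barrier in electronic energy above the separated molecules at ωB97M-V/def2-TZVP//B3LYP-D3(BJ)/def2-SVP in the gas phase in the series.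

Now you have a barrier for each member, and you can begin to look for a companion. Try the overall energy change of the reaction. In rising order of the reaction energy in electronic energy between the separate, relaxed molecules of the two sides at ωB97M-V/def2-TZVP//B3LYP-D3(BJ)/def2-SVP in the gas phase: the cyanomethyl member, -52.1 kcal/mol, and the methyl member, -51.5 kcal/mol, about the same; the methylthio member, -50.3 kcal/mol; the oxazol-2-yl member, -48.8 kcal/mol.

Next, look inside the transition state, and take one more convention along: bond orders are Wiberg bond orders in the IAO basis and charges are IAO charges, at B3LYP-D3(BJ)/def2-SVP. How far have the atoms come at that point? The transition state is early in all four members. Take the forming bond C3-C8: the optimised structures have a C3-C8 distance of 2.28 Å at the transition state of the methylthio member and a C3-C8 distance of 2.26 Å at the transition state of the cyanomethyl member. Beside these stand a C3-C8 distance of 2.27 Å at the transition state of the methyl member and a C3-C8 distance of 2.30 Å at the transition state of the oxazol-2-yl member.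

How evenly do the two new bonds form? Put the members in a row, in rising order of the synchronicity at the transition state: the oxazol-2-yl member, 0.88; the cyanomethyl member, 0.96, and the methyl member, 0.97, and the methylthio member, 0.97, about the same. Two members deserve a closer look: S2-C9 and C3-C8 are about equally far along at the transition state of the methylthio member, and S2-C9 and C3-C8 are about equally far along at the transition state of the cyanomethyl member.

That leaves the charges on the atoms of the new bonds. Start with C8, the atom that carries the group: in rising order of the charge on C8 at the transition state: the methylthio member, -0.28 e; the oxazol-2-yl member, -0.20 e; the cyanomethyl member, -0.17 e, and the methyl member, -0.15 e, about the same. Does the charge on C8 at the transition state go along with the barrier?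

Among the four members, in two of the four pairs that differ in both, the lower barrier in electronic energy above the separated molecules at ωB97M-V/def2-TZVP//B3LYP-D3(BJ)/def2-SVP in the gas phase goes with the more negative charge on C8 at the transition state, in the other two with the less negative: the two do not go one way together; in one further pair the barrier differs though that charge does not.

Now turn to S2, the atom that bonds to C9. At this atom, in rising order of the charge on S2 at the transition state: the methyl member, 0.04 e, and the methylthio member, 0.04 e, about the same; the cyanomethyl member, 0.07 e, and the oxazol-2-yl member, 0.09 e, about the same. Does the charge on S2 at the transition state go along with the barrier?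

Among the four members, in every pair that differs in both, the lower barrier in electronic energy above the separated molecules at ωB97M-V/def2-TZVP//B3LYP-D3(BJ)/def2-SVP in the gas phase goes with the more positive charge on S2 at the transition state; in one further pair the barrier differs though that charge does not.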